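`C[C@:2]1(c2ccncc2)[CH2:4][O:8][C:6]1=O`

Let's start with what stands on the board. We have a four-membered ring of C2, C4, O8 and C6. C2 carries a methyl group and a pyridine ring, C4 is a methylene, O8 is the ring oxygen, and C6 is the carbonyl carbon, bonded to C2 and O8. We write the step as `C[C@:2]1(c2ccncc2)[CH2:4][O:8][C:6]1=O>>C[C:2](c1ccncc1)=[C:6]=O.[CH2:4]=[O:8]`. As drawn, from left to right, this step is a [2+2] cycloreversion of a beta-lactone to a ketene and a carbonyl compound. Two bonds break, C2-C4 and O8-C6, while C2-C6 rises to a double bond and C4-O8 rises to a double bond. On the right we are left with formaldehyde beside the ketene, which keeps the methyl group and the pyridine ring on C2.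

What should this cost? From the structures alone, one would expect cleaving two sigma bonds to make two pi bonds to be costly. The forecaster reasoned that conjugation between the pyridine ring and the new C2-C6 double bond should ease the reaction energy more than the barrier. The forecaster thought the electron-poor ring would give only moderate help. The forecaster expected the transition state to be geometrically awkward. The forecaster judged formaldehyde a poor partner, so the step should be uphill in electronic energy.

Now we need a number on the board. To set the terms, what follows is electronic energy at ωB97M-V/def2-TZVP on geometries from B3LYP-D3(BJ)/def2-SVP in the gas phase wherever nothing else is named, with each barrier counted from the reactant at its lowest located minimum. For the saddle point that links these structures, the calculation gives a barrier in electronic energy above the reactant at its lowest located minimum at ωB97M-V/def2-TZVP//B3LYP-D3(BJ)/def2-SVP in the gas phase that comes to 64.2 kcal/mol. On the height of that saddle point, the blind forecast of 50.0 kcal/mol for the barrier in electronic energy above the reactant at its lowest located minimum at ωB97M-V/def2-TZVP//B3LYP-D3(BJ)/def2-SVP in the gas phase came out 14.2 kcal/mol too low.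

Where does the count start? The left side is one molecule, so no pair of partners enters. A reactant can still be taken at its lowest located minimum or at the minimum that the path itself runs down to, and that second point is a start of its own. Here we find a barrier in electronic energy above the minimum at the reactant end of the path at ωB97M-V/def2-TZVP//B3LYP-D3(BJ)/def2-SVP in the gas phase that comes to 64.2 kcal/mol.

Next we keep the geometries and change the method. The barrier in electronic energy above the reactant at its lowest located minimum in the gas phase, always with the saddle point and the minima on both sides as optimised at B3LYP-D3(BJ)/def2-SVP, comes to 57.0 kcal/mol at B3LYP-D3(BJ)/def2-SVP, 57.7 kcal/mol at B3LYP/6-31G(d), 65.2 kcal/mol at M06-2X/6-31G(d), 63.1 kcal/mol at M06-2X/def2-TZVP and 64.2 kcal/mol at ωB97M-V/def2-TZVP. Let's take the shifts one at a time. To begin, set against B3LYP-D3(BJ)/def2-SVP, B3LYP/6-31G(d)//B3LYP-D3(BJ)/def2-SVP moves the barrier, counted from the reactant at its lowest located minimum, by 0.8 kcal/mol, which counts as about the same, both in electronic energy in the gas phase. Next, set against B3LYP-D3(BJ)/def2-SVP, M06-2X/6-31G(d)//B3LYP-D3(BJ)/def2-SVP raises the barrier, counted from the reactant at its lowest located minimum, by 8.2 kcal/mol, both in electronic energy in the gas phase. Then set against B3LYP-D3(BJ)/def2-SVP, M06-2X/def2-TZVP//B3LYP-D3(BJ)/def2-SVP raises the barrier, counted from the reactant at its lowest located minimum, by 6.1 kcal/mol, both in electronic energy in the gas phase.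

We still have to ask what a surrounding medium does to the saddle point. Going from the gas phase to a conductor-like polarizable continuum model of acetonitrile at B3LYP-D3(BJ)/def2-SVP, in electronic energy, moves the barrier, counted from the reactant at its lowest located minimum, by 0.1 kcal/mol, which counts as about the same, and going from the gas phase to the SMD (solvation model based on density) continuum model of acetonitrile at B3LYP-D3(BJ)/def2-SVP, in electronic energy, moves the barrier, counted from the reactant at its lowest located minimum, by 0.7 kcal/mol, which counts as about the same. Going from the gas phase to a conductor-like polarizable continuum model of toluene at B3LYP-D3(BJ)/def2-SVP, in electronic energy, moves the barrier, counted from the reactant at its lowest located minimum, by 0.1 kcal/mol, which counts as about the same, and going from the gas phase to the SMD (solvation model based on density) continuum model of toluene at B3LYP-D3(BJ)/def2-SVP, in electronic energy, moves the barrier, counted from the reactant at its lowest located minimum, by 0.7 kcal/mol, which counts as about the same.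

That leaves the question of where the step leads. The path ends with a 28.4 kcal/mol reaction energy in electronic energy between the minima at the two ends of the path at B3LYP-D3(BJ)/def2-SVP in the gas phase. Beside it we write a 32.1 kcal/mol reaction energy in electronic energy between the minima at the two ends of the path at ωB97M-V/def2-TZVP//B3LYP-D3(BJ)/def2-SVP in the gas phase. The step also comes with a 36.0 kcal/mol reaction energy in electronic energy between the separate, relaxed molecules of the two sides at ωB97M-V/def2-TZVP//B3LYP-D3(BJ)/def2-SVP in the gas phase. The blind forecast of 22.0 kcal/mol for the reaction energy in electronic energy between the separate, relaxed molecules of the two sides at ωB97M-V/def2-TZVP//B3LYP-D3(BJ)/def2-SVP in the gas phase came out 14.0 kcal/mol too low.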